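`C[Si](C)(C)C[N+:4]([CH-:2][C:9](C)=[CH2:8])=[CH2:3]>>C[Si](C)(C)C[N:4]1[CH:2]=[C:9](C)[CH2:8][CH2:3]1`

`COc1ccc([N+:4]([CH-:2][C:9](C)=[CH2:8])=[CH2:3])cc1>>COc1ccc([N:4]2[CH:2]=[C:9](C)[CH2:8][CH2:3]2)cc1`

As drawn, from left to right, either reaction is a 1,5-electrocyclisation of a C-vinyl azomethine ylide.

Common to both reactions is a chain of five atoms: C3, N4, C2, C9 and C8. N4 carries the formal positive charge and a double bond to the methylene carbon C3. C2, which bears one hydrogen and the formal negative charge, is singly bonded to N4 and to C9. C9 carries a methyl group and a double bond to the terminal methylene carbon C8. The one bond that forms is C3-C8, between the two ends of the chain, and it closes a five-membered ring; no bond breaks. In the same step N4-C3 drops to a single bond, C9-C8 drops to a single bond, and C2-C9 rises to a double bond. The one group that is changed stands on N4: in the (trimethylsilyl)methyl member it is a methylene carbon bearing a trimethylsilyl group, and in the 4-methoxyphenyl member a benzene ring with a methoxy group para to N4. N4 takes on no new neighbour and stands next to C3, one end of the new bond. The products are neutral dihydropyrroles, whose ring runs N4, C2, C9, C8, C3, with the methyl group on C9 and the changed group on N4.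

Either member's barrier starts from the reactant at its lowest located minimum; both kinds of energy are computed on one set of geometries, optimised at B3LYP-D3(BJ)/def2-SVP, with the harmonic frequencies from there; the numbers compared are barriers at B3LYP-D3(BJ)/def2-SVP in the gas phase; gaps of 1.0 kcal/mol or less are left uncalled; for the free energies every molecule counts as an ideal gas at 1 atm and 298.15 K.

The (trimethylsilyl)methyl member comes to a barrier of 11.1 kcal/mol in electronic energy, the 4-methoxyphenyl member to one of 8.4 kcal/mol: the 4-methoxyphenyl member has the lower barrier, by 2.7 kcal/mol.

In free energy the calculation gives 10.9 kcal/mol for the (trimethylsilyl)methyl member and 9.1 kcal/mol for the 4-methoxyphenyl member: the two lie 1.8 kcal/mol apart, and the 4-methoxyphenyl member has the lower barrier.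

The change from electronic energy to free energy moves the (trimethylsilyl)methyl member's barrier by -0.2 kcal/mol and the 4-methoxyphenyl member's by +0.7 kcal/mol; taken as the 4-methoxyphenyl member's barrier less the (trimethylsilyl)methyl member's, the gap is -2.7 kcal/mol in electronic energy and -1.8 kcal/mol in free energy, a move of 0.9 kcal/mol.

Across 141 counted pairs of 99 reactions in this class, the sizes of the moves have these medians: 0.3 kcal/mol for a barrier, 0.3 kcal/mol for a gap; for eight of ten gaps the move is 0.5 kcal/mol or less; 72 of the pairs have a gap that is called in electronic energy: in free energy the order is kept in 69 of these, turned round in none and too close to call in 3; this pair is among those counted.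

As for a further pair of this class, the gap in free energy is estimated as the gap in electronic energy, plus or minus 0.5 kcal/mol in eight cases of ten; a barrier's own median move, 0.3 kcal/mol, does not exceed a gap's 0.3 kcal/mol; what is counted is what the change of the kind of energy does to a pair's gap, not the error of the harmonic treatment.

With 0.9 kcal/mol, the move of this pair's gap lies beyond the allowance of 0.5 kcal/mol; the pair's order holds: the 4-methoxyphenyl member has the lower barrier in electronic energy and in free energy.

How often such an estimate holds was counted on some computed cases of the class; for further cases it may hold less often.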